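For the step `C[CH:6]=[N+:1]=[N-:7].C[C:5]#[C:4]C1CCC1>>C[C@@H:6]1[N:1]=[N:7][C:5](C)=[C:4]1C1CCC1`, how high is the barrier, how long are the two forming bonds at the transition state, and how far along is that transition state?

The forecaster could see the two structures, the bonds that change, the level and the medium; it could see no number of the calculation. As drawn, from left to right, this step is a 1,3-dipolar cycloaddition of a diazo compound to an alkyne. Partner A is `C[CH:6]=[N+:1]=[N-:7]`, which bears N1, C6 and N7, and partner B is `C[C:5]#[C:4]C1CCC1`, which bears C4 and C5. C6 carries a methyl group and one hydrogen, and it stands at one end of the chain C6, N1, N7. C4 carries the cyclobutyl group, C5 carries a methyl group, and a triple bond joins the two. Two bonds form, C6-C4 and N7-C5, and they close a ring of five atoms: C6, N1, N7, C5 and C4. C6-N1 drops to a single bond, and the triple bond C4-C5 becomes a double bond.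

The forecaster reasoned that C6 was the nucleophilic end of partner A and that its methyl group made it more so. It reasoned that N7 was the electrophilic end and would engage later. The forecaster expected C6-C4 to be further along than N7-C5 at the transition state. The forecaster reasoned that the cyclobutyl group on C4 would keep C6-C4 from becoming too short. For the barrier, the forecaster judged that the alkyne would be a less willing partner than an alkene because its linear array had to bend. It thought the alkyl groups on both alkyne carbons would add to the cost. It reasoned that the methyl group on partner A would ease the climb and that the ring and the nitrogen-nitrogen double bond gained would make the change strongly downhill, though it was mistaken to count that double bond as gained, since N1-N7 is already drawn double in partner A. It expected a barrier from the complex of the two partners that balanced these opposing effects. The forecaster concluded that long forming bonds, little pyramidalisation at C6 and a strongly downhill change would mean an early transition state.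

The answer starts at the saddle point, which has a single imaginary frequency of 439i cm-1. C6-C4 makes up 60% of the stretching of the two forming bonds in the imaginary mode, and N7-C5 makes up 40% of the stretching of the two forming bonds in the imaginary mode. The optimised transition state has C6-C4 at 2.27 Å at the transition state. The forecast of 2.25 Å for C6-C4 was 0.02 Å too short, which counts as a hit. At the other end of the new ring, the calculation finds N7-C5 at 2.32 Å; the forecast of 2.45 Å for N7-C5 was 0.13 Å too long, which counts as a hit. In the finished ring the same two bonds stand as C6-C4 at 1.50 Å at the product end of the path and N7-C5 at 1.44 Å.

For the energetics, energies are given in electronic energy at ωB97M-V/def2-TZVP//B3LYP-D3(BJ)/def2-SVP in the gas phase and a barrier is counted from the complex of the two partners, unless something else is named. Distortion is the price of reaching the saddle point: the electronic distortion energy of partner B at B3LYP-D3(BJ)/def2-SVP in the gas phase, 10.7 kcal/mol, is smaller than that of partner A, 17.0 kcal/mol. Against these costs stands an electronic interaction energy of -14.4 kcal/mol between the two distorted partners at the transition state at B3LYP-D3(BJ)/def2-SVP in the gas phase. The 17.0 kcal/mol of electronic energy to distort partner A, the 10.7 kcal/mol of electronic energy to distort partner B and the electronic interaction energy of -14.4 kcal/mol between them add up to the barrier of 13.3 kcal/mol in electronic energy above the separated molecules at B3LYP-D3(BJ)/def2-SVP in the gas phase. For the height asked about, the calculation gives a barrier of 20.2 kcal/mol above the complex of the two partners, in electronic energy at ωB97M-V/def2-TZVP//B3LYP-D3(BJ)/def2-SVP in the gas phase. The blind forecast of 18.5 kcal/mol for the barrier in electronic energy above the complex of the two partners at ωB97M-V/def2-TZVP//B3LYP-D3(BJ)/def2-SVP in the gas phase was 1.7 kcal/mol too low, which counts as a hit. Between the ends of the path lies a reaction energy of -53.9 kcal/mol between the minima at the two ends of the path, in electronic energy at ωB97M-V/def2-TZVP//B3LYP-D3(BJ)/def2-SVP in the gas phase. On the frontier orbitals, the gap from the HOMO of partner B to the LUMO of partner A at B3LYP-D3(BJ)/def2-SVP, 5.5 eV, is smaller than the gap from the HOMO of partner A to the LUMO of partner B at B3LYP-D3(BJ)/def2-SVP, 6.9 eV.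

How far has the step come at the saddle point? Bond orders are Wiberg bond orders in the IAO basis and charges are IAO charges, at B3LYP-D3(BJ)/def2-SVP. Between the partners, partner A has given up 0.08 e of charge at the transition state, and partner B has taken up 0.08 e of charge at the transition state. The two forming bonds stand at a bond order of 0.29 for C6-C4 at the transition state and a bond order of 0.25 for N7-C5. The bonds already present in the partners show a bond order of 1.30 for C6-N1, a bond order of 2.49 for C4-C5 and a bond order of 2.27 for N1-N7. C6-C4 has covered 29% of the way to its product bond order, and N7-C5 has covered 23% of the way to its product bond order. On average the two forming bonds stand at 26% of their change in bond order. Along the path the bonds change in one stage. The blind forecast that the transition state would be early holds: this is an early transition state.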